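Which bonds have to be made and broken in `CC(C)/[C:9](=[CH:10]/[CH-:4][N+:5]#[C:7]C)[CH3:1]>>CC(C)[C:9](/[CH:10]=[CH:4]\[N:5]=[CH:7]\C)=[CH2:1]`? The step drawn here, read from left to right, is a [1,6] shift of hydrogen from a methyl group, cis to the dipole on the far carbon of the vinyl group, to the nitrile carbon of a C-vinyl nitrile ylide, giving a 2-azatriene. The bond you have to make is H1-C7, and the bond you have to break is H1-C1. What do you find at the reacting atoms? C1 is a methyl carbon on C9, and C9 also carries an isopropyl group and is doubly bonded to C10. C10 bears one hydrogen and is bonded to C4, which bears one hydrogen and the formal negative charge. N5 carries the formal positive charge and is triply bonded to C7, which bears a methyl group and no hydrogen. Where does H1 end up? It ends up on C7, which now bears the former H1 and its methyl group and is doubly bonded to N5, and both formal charges are gone. C1-C9 rises to a double bond, which makes C1 a methylene end. C9-C10 drops to a single bond, and C10-C4 rises to a double bond. On geometries from B3LYP-D3(BJ)/def2-SVP throughout: electronic energies in the gas phase, with barriers from the reactant at its lowest located minimum. This step's barrier reads 12.9 kcal/mol at B3LYP-D3(BJ)/def2-SVP and 15.1 kcal/mol at ωB97M-V/def2-TZVP, a move by +2.2 kcal/mol. The moves of 166 steps computed alike in its class have the median +2.8 kcal/mol; eight of ten of those steps lie between +2.0 kcal/mol and +3.6 kcal/mol: this step lies inside that span. For a next step computed alike expect the barrier at ωB97M-V/def2-TZVP within 0.8 kcal/mol of its barrier at B3LYP-D3(BJ)/def2-SVP plus the class's median: eight of ten or more of the steps counted came within the allowance. Left as they are, this step's two barriers are 2.2 kcal/mol apart; once the median is added the distance is 0.6 kcal/mol (the sum: 15.7 kcal/mol): within the allowance. The 166 steps counted do not include this step.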